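Bonds to make and break here, labels as in `O[CH3:3].[H]/N=[CH:1]/[N:4](N)N>>[H]/N=[CH:1]/[CH2:3]O.N[NH:4]N`: C3-C1 and H3-N4 form, C3-H3 and N4-C1 break. This step is classed by the bonds that change in it: a carbon-carbon bond forms, a hydrogen-nitrogen bond forms, a carbon-hydrogen bond breaks and a carbon-nitrogen bond breaks; the other members are steps that start from two molecules, taken from a public data set and computed anew, that share this pattern. Membership goes by the changing bonds and by which of them share an atom, not by what else the molecules bear; the largest member has 10 non-hydrogen atoms.

One reactant is methanol, `[CH3:3]O`: C3 is its carbon, bearing the hydroxyl group and three hydrogens, and H3 is one of those three. The other reactant, `[H]/N=[CH:1]/[N:4](N)N`, is an open chain built on C1. C1 bears one hydrogen, a double bond to an imine nitrogen that carries its own hydrogen, and a single bond to N4. N4 bears two amino groups beside C1 and has no hydrogen of its own as drawn. Neither reactant as drawn holds a ring or a formal charge. At the saddle point C3, C1, N4 and H3 are the ring of four atoms. The product `[H]/N=[CH:1]/[CH2:3]O` has the new carbon-carbon bond, with C1 now bearing C3 and C3 bearing the hydroxyl group, two hydrogens and C1. The product `N[NH:4]N`, triazane, has the new nitrogen-hydrogen bond: N4 now bears the former H3 and the two amino groups.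

Electronic energies in the gas phase, barriers from the separated molecules; both levels on geometries from B3LYP-D3(BJ)/def2-SVP. From B3LYP-D3(BJ)/def2-SVP to ωB97M-V/def2-TZVP this step's barrier goes from 67.8 kcal/mol to 74.2 kcal/mol: by +6.4 kcal/mol. Over 130 steps of the class, computed alike, that change has a median of +4.6 kcal/mol; its middle eight tenths run from +3.1 kcal/mol to +6.4 kcal/mol: this step lies at the upper edge of that span. For a next step computed alike expect the barrier at ωB97M-V/def2-TZVP within 1.8 kcal/mol of its barrier at B3LYP-D3(BJ)/def2-SVP plus the class's median: eight of ten or more of the counted steps lay inside. With nothing added this step's barriers at B3LYP-D3(BJ)/def2-SVP and at ωB97M-V/def2-TZVP lie 6.4 kcal/mol apart; the sum with the median, 72.4 kcal/mol, is 1.8 kcal/mol off, within the allowance. This step belongs to the 130 steps counted.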